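The bonds to make in `COC(=O)C[N+:6](=[CH2:2])[O-:1].CC(=O)N[CH:9]=[CH2:7]>>COC(=O)C[N:6]1[CH2:2][C@H:9](NC(C)=O)[CH2:7][O:1]1` are C2-C9 and O1-C7. As drawn, two bonds form and none breaks outright, while C2-N6 drops to a single bond and C9-C7 drops to a single bond. The step drawn here, read from left to right, is a 1,3-dipolar cycloaddition of a nitrone to an alkene.

Reading the left side, C2 is a methylene end joined to N6, and N6 also carries O1 and the chain with the methyl ester. N6 bears a formal positive charge and O1 a formal negative one. In the second molecule, C9 carries the acetamido group and C7 is a methylene end. On the right side both formal charges are gone. O1, N6 and C2 from one molecule and C9 and C7 from the other now make up a single ring of five atoms, closed in the order N6, C2, C9, C7, O1, with the acetamido group on C9.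

The saddle point and the minima on both sides were optimised at B3LYP-D3(BJ)/def2-SVP. At the saddle point the reacting atoms form a ring of five atoms, and its shape is endo, with the acetamido group as reference. Every other level here is a single point on those same geometries. How high is the barrier at the level of the geometry? What number does each other level put on this one saddle point?

Unless something else is named, barriers are counted from the separated molecules and given in electronic energy, in the gas phase, at B3LYP-D3(BJ)/def2-SVP. For the structures as optimised, the calculation gives a barrier of 4.5 kcal/mol in electronic energy above the separated molecules at B3LYP-D3(BJ)/def2-SVP in the gas phase. On the same geometries, the next level swaps the basis set and brings a barrier of 10.8 kcal/mol in electronic energy above the separated molecules at B3LYP-D3(BJ)/def2-TZVP//B3LYP-D3(BJ)/def2-SVP in the gas phase. Then comes a second functional on the original basis set, with a barrier of 7.0 kcal/mol in electronic energy above the separated molecules at ωB97X-D/def2-SVP//B3LYP-D3(BJ)/def2-SVP in the gas phase. The last level pairs a third functional with the second basis set, and there the calculation finds a barrier of 10.9 kcal/mol in electronic energy above the separated molecules at ωB97M-V/def2-TZVP//B3LYP-D3(BJ)/def2-SVP in the gas phase.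

Now the product side of the step. What does the closed ring come to against the two starting molecules? The geometry's own level has a reaction energy that comes to -31.8 kcal/mol in electronic energy between the separate, relaxed molecules of the two sides at B3LYP-D3(BJ)/def2-SVP in the gas phase. With the swapped basis set, on the same geometries, the figure is a reaction energy that comes to -24.3 kcal/mol in electronic energy between the separate, relaxed molecules of the two sides at B3LYP-D3(BJ)/def2-TZVP//B3LYP-D3(BJ)/def2-SVP in the gas phase. The second functional gives a reaction energy that comes to -38.3 kcal/mol in electronic energy between the separate, relaxed molecules of the two sides at ωB97X-D/def2-SVP//B3LYP-D3(BJ)/def2-SVP in the gas phase. The third functional closes the series with a reaction energy that comes to -34.4 kcal/mol in electronic energy between the separate, relaxed molecules of the two sides at ωB97M-V/def2-TZVP//B3LYP-D3(BJ)/def2-SVP in the gas phase.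

What separates each single point from the level of the geometry at the saddle point? For the swapped basis set, from B3LYP-D3(BJ)/def2-SVP to B3LYP-D3(BJ)/def2-TZVP//B3LYP-D3(BJ)/def2-SVP the barrier, counted from the separated molecules, rises by 6.3 kcal/mol; both barriers are in electronic energy in the gas phase. With the second functional, from B3LYP-D3(BJ)/def2-SVP to ωB97X-D/def2-SVP//B3LYP-D3(BJ)/def2-SVP the barrier, counted from the separated molecules, rises by 2.5 kcal/mol; both barriers are in electronic energy in the gas phase. And for the third functional, from B3LYP-D3(BJ)/def2-SVP to ωB97M-V/def2-TZVP//B3LYP-D3(BJ)/def2-SVP the barrier, counted from the separated molecules, rises by 6.4 kcal/mol; both barriers are in electronic energy in the gas phase.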